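Groups on the reacting atoms, as drawn, for the 3,5-difluorophenyl member: `Fc1cc(F)cc(/[CH:5]=[S+:3]/[O-:2])c1.FC(F)(F)[C:6]#[CH:8]>>Fc1cc(F)cc([C@@H:5]2[S:3][O:2][C:6](C(F)(F)F)=[CH:8]2)c1`. The same for the isopropyl member: `CC(C)/[CH:5]=[S+:3]/[O-:2].FC(F)(F)[C:6]#[CH:8]>>CC(C)[C@H:5]1[S:3][O:2][C:6](C(F)(F)F)=[CH:8]1`. On the left of each, C5 holds one hydrogen and the varied group and is double-bonded to S3. S3 holds O2, with the positive charge drawn on sulfur and the negative charge on oxygen. In the alkyne, C6 holds the trifluoromethyl group, C8 holds one hydrogen, and the two are triple-bonded. C5-C8 forms, O2-C6 forms, and a five-membered ring closes through C5, S3, O2, C6 and C8. In the ring as drawn, C5-S3 drops to a single bond and C8-C6 drops to a double bond. Note to self: the one thing that differs is the group on C5, and that atom gains a bond in this step. The change sits directly on a reacting atom.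

From the structures one would expect the electron-poor alkyne to take electrons from the occupied orbital of the carbon-sulfur-oxygen unit, with C5 attacking C8. The forecaster reasoned that the two fluorines would lower that donor orbital and weaken the interaction. It reasoned that the ring's conjugation with the unit would be lost once C5 pyramidalized. The forecaster thought that the isopropyl group would raise the donor orbital and make C5 more nucleophilic toward C8. It reasoned that this group would have no conjugation to give up. The forecaster concluded that the isopropyl member should have the lower barrier, and it guessed a figure for the gap.

The level is ωB97M-V/def2-TZVP//B3LYP-D3(BJ)/def2-SVP in the gas phase and the energies are given in electronic energy, unless something else is named; a barrier is counted from the separated molecules. The blind forecast that the isopropyl member would have the lower barrier does not hold: the barrier in electronic energy above the separated molecules at ωB97M-V/def2-TZVP//B3LYP-D3(BJ)/def2-SVP in the gas phase for the 3,5-difluorophenyl member, 17.4 kcal/mol, is lower than that for the isopropyl member, 19.2 kcal/mol. On the size of the difference, the blind forecast of 2.0 kcal/mol for the gap by which the isopropyl member would lie below the other, both barriers taken in electronic energy above the separated molecules at ωB97M-V/def2-TZVP//B3LYP-D3(BJ)/def2-SVP in the gas phase, came out 3.8 kcal/mol too large. Member against member, the barrier in electronic energy above the separated molecules at ωB97M-V/def2-TZVP//B3LYP-D3(BJ)/def2-SVP in the gas phase of the 3,5-difluorophenyl member lies 1.8 kcal/mol below that of the isopropyl member.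

Now the transition state of each member. In both, the reacting atoms form a ring of five atoms. By bond order is meant the Wiberg bond order in the IAO basis, at B3LYP-D3(BJ)/def2-SVP. C5 carries the changed group. The bond to ask about next is C5-C8, the new bond at that atom. The optimised structures have lengths of 2.24 Å for C5-C8 and 2.10 Å for O2-C6 at the transition state of the 3,5-difluorophenyl member, against lengths of 2.23 Å for C5-C8 and 2.15 Å for O2-C6 at the transition state of the isopropyl member. The two members are about the same in the C5-C8 distance, the mean share of their change in bond order that the two forming bonds have made and the synchronicity, all at the transition state. Then the second new bond: O2-C6 at the transition state of the 3,5-difluorophenyl member, 2.10 Å, is shorter than that bond at the transition state of the isopropyl member, 2.15 Å. For the place of the saddle point on the path, the transition state is early in both members. At the end point of the step, the reaction energy in electronic energy between the separate, relaxed molecules of the two sides at ωB97M-V/def2-TZVP//B3LYP-D3(BJ)/def2-SVP in the gas phase for the 3,5-difluorophenyl member, -56.5 kcal/mol, is higher than that for the isopropyl member, -57.6 kcal/mol. Last, the barrier pair to keep beside the first: the barrier in electronic energy above the separated molecules at B3LYP-D3(BJ)/def2-SVP in the gas phase for the isopropyl member, 9.2 kcal/mol, and that for the 3,5-difluorophenyl member, 8.5 kcal/mol, are about the same.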